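`CC[C:5]#[N+:3][O-:8].FC(F)(F)[C:7]#[CH:2]>>CC[c:5]1[n:3][o:8][c:7](C(F)(F)F)[cH:2]1`

`CC[C:5]#[N+:3][O-:8].COC[C:7]#[CH:2]>>CC[c:5]1[n:3][o:8][c:7](COC)[cH:2]1`

One class holds both reactions shown: taken from left to right as drawn, either one is a 1,3-dipolar cycloaddition of a nitrile oxide to an alkyne.

One group separates the two reactions: the trifluoromethyl member carries a trifluoromethyl group on C7, and the methoxymethyl member carries a methoxymethyl group there, attached through its methylene carbon. Two molecules stand on the left-hand side of each reaction. One is the same nitrile oxide in both members, with an ethyl group on C5 and the chain C5, N3, O8, which has a positive charge on N3 and a negative charge on O8. The other is a terminal alkyne, with C7 triple-bonded to C2 and a hydrogen on C2. One molecule stands on the right-hand side: an isoxazole, a five-membered ring of C5, N3, O8, C7 and C2. The right-hand side has two bonds that the left-hand side lacks: C5-C2 and O8-C7. C5-N3 and C2-C7, each a triple bond on the left-hand side, are double bonds in the ring as drawn, and the two formal charges are gone. The changed group stands directly on C7 on both sides, an atom whose bonds change: on an alkyne carbon on the left-hand side, and on the ring carbon bonded to O8 and C2 on the right-hand side.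

What is compared throughout is the electronic reaction energy in the gas phase; lower means further towards the negative; at 1.0 kcal/mol or less apart, two reaction energies are too close to call; one definition serves both members: right-hand side less left-hand side, taken between the separate, relaxed molecules of the two sides; the same structures, those optimised at B3LYP-D3(BJ)/def2-SVP, are used at both levels.

At B3LYP/def2-SVP the trifluoromethyl member shows a reaction energy of -78.6 kcal/mol, the methoxymethyl member one of -77.3 kcal/mol: the trifluoromethyl member is lower in reaction energy by 1.3 kcal/mol.

At B3LYP-D3(BJ)/def2-SVP, -83.6 kcal/mol is computed as the reaction energy of the trifluoromethyl member, -82.8 kcal/mol as that of the methoxymethyl member: too close to call, the difference being 0.8 kcal/mol.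

The difference, the methoxymethyl member's reaction energy less the trifluoromethyl member's, is what a formal exchange would cost or give: the methoxymethyl member's reaction forwards together with the trifluoromethyl member's backwards.

The step from B3LYP/def2-SVP to B3LYP-D3(BJ)/def2-SVP changes the reaction energy of the trifluoromethyl member by -5.0 kcal/mol and that of the methoxymethyl member by -5.5 kcal/mol; with its sign, the difference is +1.3 kcal/mol before and +0.8 kcal/mol after the change, 0.5 kcal/mol apart.

In this class, where 245 pairs of 172 reactions are counted, by size, reaction energies shift by 6.4 kcal/mol in the median and differences change by 0.4 kcal/mol; eight in ten differences change by no more than 0.9 kcal/mol; a lower member is named at B3LYP/def2-SVP in 162 pairs; at B3LYP-D3(BJ)/def2-SVP that member stays lower in 144, gives way in none, and the call is too close in 18; this pair was itself counted for the class.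

If a pair is a new one of this class, the difference at B3LYP/def2-SVP is kept as the estimate at B3LYP-D3(BJ)/def2-SVP, with 0.9 kcal/mol either way covering eight cases out of ten; the lower member stays the lower in 144 of 162 pairs that can be ranked; a difference changes by 0.4 kcal/mol in the median, a reaction energy on its own shifts by 6.4 kcal/mol: at least twice as much; the 0.9 kcal/mol reflects how the differences scatter, not how accurate either level is.

The rule, applied to this pair, misses by 0.5 kcal/mol, within the 0.9 kcal/mol allowed; and a ranking is possible at B3LYP/def2-SVP (the trifluoromethyl member lower) but not at B3LYP-D3(BJ)/def2-SVP.

How often such an estimate holds was counted on some computed cases of the class; for further cases it may hold less often.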